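`CC(=O)[C:2]1([OH:8])[NH:3][CH:4]1C.[O:7]=[CH2:6]`

Let us start with what stands on the board. We have a three-membered ring of C2, N3 and C4. C2 carries an acetyl group and a hydroxyl group, whose oxygen is O8 and whose hydrogen is H8. C4 carries a methyl group, and N3 keeps its own hydrogen. Beside this ring stands formaldehyde, with its double bond C6-O7. We write the step out in full: `CC(=O)[C:2]1([OH:8])[NH:3][CH:4]1C.[O:7]=[CH2:6]>>CC(=O)[C:2](=[O:8])[NH:3][CH:4](C)[CH2:6][OH:7]`.

Now we read across the arrow. The ring opens: C4-C2 breaks and C4-C6 forms. O8-H8 breaks and O7-H8 forms, so H8 passes from one oxygen to the other. C2-O8 rises to a double bond, and C6-O7 drops to a single bond. At the saddle point, six of the seven named atoms form a ring, and a bond that changes only in its computed order lies outside it.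

The saddle point and the minima on both sides are optimised at B3LYP-D3(BJ)/def2-SVP in the gas phase, and every other level is a single point on those geometries. How high is this saddle point, and how far does the number differ from level to level? What does the dispersion term do to it?

What follows is electronic energy at B3LYP-D3(BJ)/def2-SVP in the gas phase wherever nothing else is named, with each barrier counted from the separated molecules. For this ring opening, the calculation finds a barrier of 22.0 kcal/mol in electronic energy above the separated molecules at B3LYP-D3(BJ)/def2-SVP in the gas phase. A single point on those geometries gives a barrier of 28.6 kcal/mol in electronic energy above the separated molecules at B3LYP/def2-SVP//B3LYP-D3(BJ)/def2-SVP in the gas phase. The second single point comes to a barrier of 30.3 kcal/mol in electronic energy above the separated molecules at ωB97M-V/def2-TZVP//B3LYP-D3(BJ)/def2-SVP in the gas phase.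

Now we set these levels against the geometry's own, in the same order. At B3LYP-D3(BJ)/def2-SVP, in electronic energy, the D3(BJ) dispersion term lowers the barrier, counted from the separated molecules, by 6.6 kcal/mol. And for the second single point, going from B3LYP-D3(BJ)/def2-SVP to ωB97M-V/def2-TZVP//B3LYP-D3(BJ)/def2-SVP, in electronic energy in the gas phase, raises the barrier, counted from the separated molecules, by 8.3 kcal/mol.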